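I start with the drawing: `C[C:6]#[N+:5][CH2-:2].C[C:4]#[C:1]c1ccccc1>>C[C:6]1=[N:5][CH2:2][C:4](C)=[C:1]1c1ccccc1`. On the left, C6 carries a methyl group and sits in a triple bond to N5. N5 bears the formal positive charge. Its other neighbour is C2, a methylene end with the formal negative charge. In the second molecule, C4 carries a methyl group, C1 carries a phenyl group, and a triple bond links the two carbons.

Now the right side. C6 is bonded to C1, and C2 is bonded to C4. So two bonds form, C6-C1 and C2-C4. C1-C4 is drawn double there, and so is N5-C6. The new ring has five atoms: C6, N5, C2, C4 and C1. The phenyl group is still on C1, and the methyl groups are still on C6 and C4.

The step drawn here, read from left to right, is a 1,3-dipolar cycloaddition of a nitrile ylide to an alkyne.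

That settles the bonds. I turn to the energy. The saddle point and the minima on both sides were optimised at B3LYP-D3(BJ)/def2-SVP, and the other levels are single points on those geometries. I have three questions. How high is the barrier at the geometry's own level? What does each of the other levels give? How far does each of them lie from the first value?

Unless something else is named, barriers are counted from the separated molecules and given in electronic energy, in the gas phase, at B3LYP-D3(BJ)/def2-SVP. I begin with the geometry's own level, where the calculation finds a barrier of 6.7 kcal/mol in electronic energy above the separated molecules at B3LYP-D3(BJ)/def2-SVP in the gas phase. The next single point gives a barrier of 7.6 kcal/mol in electronic energy above the separated molecules at M06-2X/6-31G(d)//B3LYP-D3(BJ)/def2-SVP in the gas phase. The remaining one gives a barrier of 9.5 kcal/mol in electronic energy above the separated molecules at ωB97M-V/def2-TZVP//B3LYP-D3(BJ)/def2-SVP in the gas phase.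

Now I look at the two ends of the step. For the same three levels, in the same order, I note a -89.8 kcal/mol reaction energy in electronic energy between the separate, relaxed molecules of the two sides at B3LYP-D3(BJ)/def2-SVP in the gas phase. Next I note a -97.1 kcal/mol reaction energy in electronic energy between the separate, relaxed molecules of the two sides at M06-2X/6-31G(d)//B3LYP-D3(BJ)/def2-SVP in the gas phase. Then comes a -94.8 kcal/mol reaction energy in electronic energy between the separate, relaxed molecules of the two sides at ωB97M-V/def2-TZVP//B3LYP-D3(BJ)/def2-SVP in the gas phase.

Back to the barrier, and to the third question. I set each single point against the geometry's own level, one at a time. With B3LYP-D3(BJ)/def2-SVP as the reference, M06-2X/6-31G(d)//B3LYP-D3(BJ)/def2-SVP moves the barrier, counted from the separated molecules, by no more than 0.9 kcal/mol, in electronic energy in the gas phase: the two values count as about the same. That leaves the last level. With B3LYP-D3(BJ)/def2-SVP as the reference, ωB97M-V/def2-TZVP//B3LYP-D3(BJ)/def2-SVP gives a barrier, counted from the separated molecules, that is 2.8 kcal/mol higher, in electronic energy in the gas phase.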